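Seeing the structures, the forecaster thought of a heterodiene and a two-carbon partner. The step as drawn is `FC(F)[C:6]([CH:3]=[C:9]=[O:1])=[O:4].[CH:2]#[CH:5]>>FC(F)[c:6]1[cH:3][c:9](=[O:1])[cH:5][cH:2][o:4]1`. The step drawn here, read from left to right, is a [4+2] cycloaddition of an alpha-oxoketene with an alkyne to a 4H-pyran-4-one. Partner A is `[O:1]=[C:9]=[CH:3][C:6](=[O:4])C(F)F`, which bears O1, C3, O4, C6 and C9, and partner B is `[CH:2]#[CH:5]`, which bears C2 and C5.

What can be read off the drawing? C6 bears the difluoromethyl group and the carbonyl oxygen O4. C3 links C6 to the ketene carbon C9, and C9 carries O1. Two bonds must form, O4-C2 and C9-C5. The product as drawn has a six-membered ring.

What should the two new bonds look like at the transition state? The forecaster reasoned that C9 would be strongly electrophilic, with a low-lying empty orbital open to attack by the acetylene pi bond. The forecaster expected C9-C5 to be short at that point. The forecaster judged that O4 would be a softer site, and that O4-C2 should stay long.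

Where on the path should the saddle point sit? The forecaster pictured a ring only partly assembled at that point, with one bond short and the other still open. The transition state should therefore sit midway along the path, neither early nor late.

How high should the climb be? The forecaster argued that the difluoromethyl group on C6 would lower the unoccupied orbitals of partner A. The forecaster reasoned that acetylene would still be a poor partner, with no donating substituent. The forecaster concluded that the barrier should stay high.

Now to the calculation, beginning with the shape of the path. The path has a single stage, and its saddle point has a single imaginary frequency of 469i cm-1.

How long are the two new bonds at that point? The optimised structure has O4-C2 at 2.19 Å at the transition state. The forecast of 2.50 Å for O4-C2 came out 0.31 Å too long. At the ketene carbon the computed structure shows C9-C5 at 2.08 Å. The forecast of 2.05 Å for C9-C5 came out 0.03 Å too short, which counts as a hit. The finished ring carries O4-C2 at 1.35 Å at the product end of the path and C9-C5 at 1.47 Å.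

What moves in the imaginary mode? Of the stretching of the two forming bonds in the imaginary mode, O4-C2 makes up 28%, and of the stretching of the two forming bonds in the imaginary mode, C9-C5 makes up 72%.

Bond orders are Wiberg bond orders in the IAO basis and charges are IAO charges, at B3LYP-D3(BJ)/def2-SVP. How far have the bonds come at the saddle point? The two new contacts stand as O4-C2 with a bond order of 0.19 at the transition state and C9-C5 with a bond order of 0.33. The backbone of partner A shows C6-C3 with a bond order of 1.26, O4-C6 with a bond order of 1.61 and C3-C9 with a bond order of 1.41. O4-C2 has made 16% of its change in bond order, and C9-C5 has made 31% of its change in bond order. On average the two forming bonds stand at 24% of their change in bond order. The blind forecast that the transition state would be central does not hold: the saddle point is early.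

Which way does charge move between the partners? Partner A has taken up 0.14 e of charge at the transition state, and partner B has given up 0.14 e of charge at the transition state. The frontier orbitals of the separate partners stand beside this: the gap from the HOMO of partner A to the LUMO of partner B at B3LYP-D3(BJ)/def2-SVP, 8.6 eV, is larger than the gap from the HOMO of partner B to the LUMO of partner A at B3LYP-D3(BJ)/def2-SVP, 5.9 eV.

What does reaching the saddle point cost each partner? Energies are given in electronic energy at ωB97M-V/def2-TZVP//B3LYP-D3(BJ)/def2-SVP in the gas phase, unless something else is named, and a barrier is counted from the complex of the two partners. For the split into distortion and interaction, the 16.1 kcal/mol of electronic energy to distort partner A, the 8.3 kcal/mol of electronic energy to distort partner B and the electronic interaction energy of -10.3 kcal/mol between them add up to the barrier of 14.1 kcal/mol in electronic energy above the separated molecules at B3LYP-D3(BJ)/def2-SVP in the gas phase.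

How does the step end, and how high is the pass? Across the whole step the calculation gives a reaction energy in electronic energy between the minima at the two ends of the path at ωB97M-V/def2-TZVP//B3LYP-D3(BJ)/def2-SVP in the gas phase that comes to -54.0 kcal/mol. The climb comes with a barrier in electronic energy above the complex of the two partners at ωB97M-V/def2-TZVP//B3LYP-D3(BJ)/def2-SVP in the gas phase that comes to 24.8 kcal/mol. The blind forecast of 27.0 kcal/mol for the barrier in electronic energy above the complex of the two partners at ωB97M-V/def2-TZVP//B3LYP-D3(BJ)/def2-SVP in the gas phase came out 2.2 kcal/mol too high.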